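Two bonds have to break in `O=[C:4]1[O:1][C@H:9]2[CH:5]=[CH:7][C@:8]1(C(F)(F)F)[C:2](C1CC1)=[CH:3]2>>O=[C:4]=[O:1].FC(F)(F)[c:8]1[cH:7][cH:5][cH:9][cH:3][c:2]1C1CC1` and none has to form: C8-C4 and C9-O1 break, and C4 leaves with O1 and its carbonyl oxygen as carbon dioxide, with O1-C4 rising to a double bond. Now the reactant, for my own later reference. It is a lactone in which C8 and C9 are linked by three chains of two atoms each: C4 and O1, C7 and C5, C2 and C3. C7-C5 and C2-C3 are the two carbon-carbon double bonds of the drawing. C8 carries no hydrogen; it holds the trifluoromethyl group and sits right next to the carbonyl carbon C4. C2, its neighbour on the other side, carries the cyclopropyl group. C9 carries one hydrogen beside O1, and C3, C5 and C7 carry one hydrogen each. What is new in the aromatic product is the benzene ring on the six carbons C8, C7, C5, C9, C3 and C2: C8-C7, C8-C2, C5-C9 and C9-C3 gain double-bond character. C8 now bears its two ring neighbours and the trifluoromethyl group, and C9 bears its two ring neighbours and its hydrogen. For this reaction's class there is a card (a summary in numbers, counted over reactions of one class), made from 30 reactions that we computed ourselves; as drawn, each is a retro-Diels-Alder loss of carbon dioxide from the bicyclic adduct of a 2-pyrone and an alkyne; they all start from the adduct of a 2-pyrone with one group at position 3, and a terminal alkyne; in all they have 16 to 22 non-hydrogen atoms. At ωB97M-V/def2-TZVP//B3LYP-D3(BJ)/def2-SVP in the gas phase, all energies are electronic; a barrier counts from the minimum at the reactant end of the path. Half of the card's barriers lie under 18.9 kcal/mol, half over it; the middle eight tenths reach from 17.3 kcal/mol to 20.0 kcal/mol. The card's test on itself: each member is left out in turn and given the median of the others; the mean absolute error is 0.7 kcal/mol, and 97% of the estimates lie within two kcal/mol. The estimate for this reaction is 18.8 kcal/mol: the median of the members beside it. The calculation on this reaction itself puts the barrier at 19.1 kcal/mol. That lies inside the span of the card's middle eight tenths. By 0.3 kcal/mol the estimate is too low: a miss smaller than the card's mean error, 0.7 kcal/mol. At the saddle point, C8-C4 spans 1.76 Å to 1.84 Å over the card's middle eight tenths, is estimated at 1.79 Å and calculated at 1.79 Å; C9-O1 spans 1.86 Å to 1.92 Å over the card's middle eight tenths, is estimated at 1.90 Å and calculated at 1.92 Å.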